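`O=[N+]([O-])[C@H:8]([CH2:9][CH:4]=[CH2:3])[CH:6]=[CH2:1]>>O=[N+]([O-])/[CH:8]=[CH:6]\[CH2:1][CH2:3][CH:4]=[CH2:9]`

`c1ccc(O[C@@H:8]([CH2:9][CH:4]=[CH2:3])[CH:6]=[CH2:1])cc1>>c1ccc(O/[CH:8]=[CH:6]\[CH2:1][CH2:3][CH:4]=[CH2:9])cc1`

As drawn, from left to right, either reaction is a Cope rearrangement.

The single change between the two structures stands on C8: the nitro member carries a nitro group there, bonded through its nitrogen, and the phenoxy member carries a phenoxy group, bonded through its oxygen, which also bears a benzene ring. Apart from that group, each molecule is the same chain of six carbons, C1, C6, C8, C9, C4 and C3, with a terminal double bond at either end, C6-C1 and C3-C4. C8 also bears one hydrogen, and C9 is a methylene carbon. In both members C3-C1 forms, joining the two terminal carbons, and C9-C8 breaks, at the middle of the chain. C8-C6 and C4-C9 each rise to a double bond, while C3-C4 and C6-C1 each drop to a single bond. The changed group therefore sits directly on a reacting atom, one end of the bond that breaks. The group's own atoms take part in no bond that forms or breaks. Each product is a new chain of six carbons, running from the terminal double bond C4-C9 through the methylene carbons C3 and C1 to C6, which is doubly bonded to C8. There the nitro member's product carries its nitro group and the phenoxy member's product its phenoxy group.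

For either member a barrier is the height above the reactant at its lowest located minimum; the barriers are told in electronic energy, in the gas phase; gaps of 1.0 kcal/mol or less are left uncalled; the geometries come from B3LYP-D3(BJ)/def2-SVP for both levels. At B3LYP/def2-SVP, the nitro member has a barrier of 33.7 kcal/mol and the phenoxy member one of 34.8 kcal/mol, a gap of 1.1 kcal/mol with the nitro member as the lower. The nitro member's barrier stands at 30.5 kcal/mol and the phenoxy member's at 31.3 kcal/mol at B3LYP-D3(BJ)/def2-SVP, a gap of 0.8 kcal/mol: too close to call. Between B3LYP/def2-SVP and B3LYP-D3(BJ)/def2-SVP the two barriers move by -3.2 kcal/mol (the nitro member) and -3.5 kcal/mol (the phenoxy member); taken as the phenoxy member's barrier less the nitro member's, the gap is +1.1 kcal/mol at B3LYP/def2-SVP and +0.8 kcal/mol at B3LYP-D3(BJ)/def2-SVP, a move of 0.3 kcal/mol. With 249 pairs of 192 reactions of this class counted, the same change of level moves a barrier by 2.7 kcal/mol in the median and a pair's gap by 0.5 kcal/mol, sizes without sign; eight of ten gaps move by 0.9 kcal/mol or less; of the 152 pairs whose gap is called at B3LYP/def2-SVP, the order is kept at B3LYP-D3(BJ)/def2-SVP by 130, turned round by 1 and too close to call for 21; the count holds this pair too. For a further pair of this class, the gap at B3LYP-D3(BJ)/def2-SVP is estimated as the gap at B3LYP/def2-SVP, plus or minus 0.9 kcal/mol in eight cases of ten; the barriers themselves move at least twice as far: 2.7 kcal/mol in the median against 0.5 kcal/mol; what is counted is how the change of level carries through a pair, not the error of either level. For this pair the gap's move is 0.3 kcal/mol: within the 0.9 kcal/mol of eight in ten; the pair's order, called at B3LYP/def2-SVP, comes too close to call at B3LYP-D3(BJ)/def2-SVP.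

How often such an estimate holds was counted on some computed cases of the class; for further cases it may hold less often.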